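Let us start with what is drawn. The reactant is `C=CCSC(=C)C1CCCC1`, with its reacting atoms labelled as in `C1CCC([C:6]([S:7][CH2:3][CH:1]=[CH2:5])=[CH2:9])C1`. S7 sits between two carbon fragments. On one side it is bonded to C6, and C6 carries a double bond to the methylene end C9 and a cyclopentyl ring as its remaining substituent. On the other side S7 is bonded to the methylene C3, C3 is bonded to C1, and C1 is doubly bonded to the terminal methylene C5. Apart from the cyclopentyl group on C6, these carbons carry only hydrogens.

The product is `[CH2:3]=[CH:1][CH2:5][CH2:9][C:6](=[S:7])C1CCCC1`. Reading one drawing against the other, C9-C5 forms and S7-C3 breaks. C6-S7 rises to a double bond and C3-C1 rises to a double bond. C9-C6 drops to a single bond and C1-C5 drops to a single bond. The cyclopentyl ring is untouched.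

At the saddle point the reacting atoms form a ring of six atoms, and the optimised shape is a boat. This structure and the minima on both sides were optimised at B3LYP-D3(BJ)/def2-SVP, and every other level we bring in is a single point on those structures.

What is open, then? How high is the barrier, what does the reaction energy come to, and by how much does the answer differ between levels? One convention for the board: what follows is electronic energy at B3LYP-D3(BJ)/def2-SVP in the gas phase wherever nothing else is named, with each barrier counted from the reactant at its lowest located minimum.

For the step itself we have a barrier in electronic energy above the reactant at its lowest located minimum at B3LYP-D3(BJ)/def2-SVP in the gas phase that comes to 22.8 kcal/mol. Beside it stands a -6.7 kcal/mol reaction energy in electronic energy between the separate, relaxed molecules of the two sides at B3LYP-D3(BJ)/def2-SVP in the gas phase.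

We begin the tour by taking the dispersion term out, which leaves a barrier in electronic energy above the reactant at its lowest located minimum at B3LYP/def2-SVP//B3LYP-D3(BJ)/def2-SVP in the gas phase that comes to 25.0 kcal/mol. Put as a difference, at B3LYP-D3(BJ)/def2-SVP, in electronic energy, the D3(BJ) dispersion term lowers the barrier, counted from the reactant at its lowest located minimum, by 2.1 kcal/mol.

Next we keep the dispersion term and exchange the basis set, and we find a barrier in electronic energy above the reactant at its lowest located minimum at B3LYP-D3(BJ)/6-31G(d)//B3LYP-D3(BJ)/def2-SVP in the gas phase that comes to 21.5 kcal/mol. For that pair, in electronic energy in the gas phase, the change from B3LYP-D3(BJ)/def2-SVP to B3LYP-D3(BJ)/6-31G(d)//B3LYP-D3(BJ)/def2-SVP lowers the barrier, counted from the reactant at its lowest located minimum, by 1.3 kcal/mol.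

Now to the next family of names. Its first entry yields a barrier in electronic energy above the reactant at its lowest located minimum at M06-2X/6-31G(d)//B3LYP-D3(BJ)/def2-SVP in the gas phase that comes to 27.2 kcal/mol, and in electronic energy in the gas phase, the change from B3LYP-D3(BJ)/def2-SVP to M06-2X/6-31G(d)//B3LYP-D3(BJ)/def2-SVP raises the barrier, counted from the reactant at its lowest located minimum, by 4.4 kcal/mol. Its second entry yields a barrier in electronic energy above the reactant at its lowest located minimum at M06-2X/6-311+G(d,p)//B3LYP-D3(BJ)/def2-SVP in the gas phase that comes to 28.2 kcal/mol, and in electronic energy in the gas phase, the change from B3LYP-D3(BJ)/def2-SVP to M06-2X/6-311+G(d,p)//B3LYP-D3(BJ)/def2-SVP raises the barrier, counted from the reactant at its lowest located minimum, by 5.4 kcal/mol.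

One name remains on the board, and it comes with a barrier in electronic energy above the reactant at its lowest located minimum at ωB97X-D/6-311+G(d,p)//B3LYP-D3(BJ)/def2-SVP in the gas phase that comes to 29.4 kcal/mol. Against the starting level, in electronic energy in the gas phase, the change from B3LYP-D3(BJ)/def2-SVP to ωB97X-D/6-311+G(d,p)//B3LYP-D3(BJ)/def2-SVP raises the barrier, counted from the reactant at its lowest located minimum, by 6.6 kcal/mol.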